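A: Start with the groups in `C[C:7]#[N+:10][CH-:4]/[CH:9]=[C:2](/Cc1ccccc1)[CH3:3]>>C/[CH:7]=[N:10]/[CH:4]=[CH:9]\[C:2](Cc1ccccc1)=[CH2:3]`. C3 is a methyl carbon on C2, and C2 also carries a benzyl group. C9 joins C2 to C4, the carbon with the formal negative charge, and C4 is bonded to N10, the formally positive nitrogen. N10 is triply bonded to C7, which bears a second methyl group.

B: What has to change?

A: The step drawn here, read from left to right, is a [1,6] shift of hydrogen from a methyl group, cis to the dipole on the far carbon of the vinyl group, to the nitrile carbon of a C-vinyl nitrile ylide, giving a 2-azatriene.

A: H3 leaves C3 and ends on C7: H3-C3 breaks and H3-C7 forms. In the same step C3-C2 rises to a double bond, C2-C9 drops to a single bond, C9-C4 rises to a double bond and C7-N10 drops from a triple to a double bond. The benzyl group stays on C2, C3 becomes a methylene end, and the product carries no formal charges.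

B: That much is in the drawing. Where does H3 stand at the transition state?

A: The optimised structure has H3-C7 at 1.43 Å and H3-C3 at 1.30 Å at the transition state.

B: And the two ends of the path, for comparison?

A: They have an H3-C3 distance of 1.11 Å at the reactant end of the path and an H3-C7 distance of 1.11 Å at the product end of the path. For the bonding, a definition comes in here. By bond order is meant the Wiberg bond order in the IAO basis, by charge the IAO charge, at B3LYP-D3(BJ)/def2-SVP.

B: Then how far has each bond come?

A: H3-C7 stands at 42% of its change in bond order at the transition state, and H3-C3 stands at 43% of its change in bond order. At the transition state, H3-C3 and H3-C7 are about equally far along, with a synchronicity of 0.98 at the transition state.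

B: Where does that put the transition state on the path?

A: The transition state is central, and along the path the bonds change in one stage.

B: What about the chain of atoms between the two ends?

A: In the calculation the transition state has C3-C2 with a bond order of 1.25 at the transition state, C9-C4 with a bond order of 1.31 and C2-C9 with a bond order of 1.51. Beside these stands N10-C4 with a bond order of 1.41.

B: Does H3 carry a charge across with it?

A: The computed values are a charge of 0.14 e on H3 at the reactant end of the path and a charge of 0.13 e on H3 at the transition state.

B: How high is the climb, and where does the step end?

A: Unless something else is named, an energy here is an electronic energy with zero-point energy at ωB97M-V/def2-TZVP on geometries from B3LYP-D3(BJ)/def2-SVP in the gas phase and a barrier is counted from the reactant at its lowest located minimum. The calculation gives a 12.6 kcal/mol barrier at ωB97M-V/def2-TZVP//B3LYP-D3(BJ)/def2-SVP in the gas phase, in electronic energy with zero-point energy, above the reactant at its lowest located minimum. For the end of the step it has a reaction energy of -25.7 kcal/mol at ωB97M-V/def2-TZVP//B3LYP-D3(BJ)/def2-SVP in the gas phase, in electronic energy with zero-point energy, between the reactant and the product, each at its lowest located minimum.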